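Note to self, read the groups off the drawing first: `C=[C:5]([O:9]C)/[CH:1]=[CH:8]/N>>C=[C:5]=[CH:1][C@H:8](N)[O:9]C` has a methoxy group and an amino group on one open chain of four carbons. What changes in this step is this: a carbon-oxygen bond forms, a carbon-oxygen bond breaks, a carbon-carbon single bond becomes a double bond and a carbon-carbon double bond becomes a single bond; the class of this step holds steps that start from one molecule, taken from two public data sets and computed anew, that share one pattern of such changes with it. The sorting looks at the changing bonds and at which of them share an atom, at nothing beyond in the molecule; the members hold up to 10 non-hydrogen atoms.

The reactant is a diene: a terminal methylene is double-bonded to C5, C5 is joined to C1 by a single bond, and C1 is double-bonded to C8. C5 carries the methoxy group through O9 and bears no hydrogen. C1 bears one hydrogen. C8 bears one hydrogen and the amino group. The C1-C8 double bond is drawn trans, with C5 and the nitrogen on opposite sides of it.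

O9 is the atom that changes partners: C5-O9 breaks and C8-O9 forms, which carries the methoxy group from C5 to C8, with C1 lying between those two carbons. C1-C8 drops to a single bond and C5-C1 rises to a double bond. At the saddle point, C5, C1, C8 and O9 form a ring of four atoms. New in the product is an allene, with C5 double-bonded to both the methylene carbon and C1, and a saturated C8 bearing hydrogen, the amino group and the methoxy group, drawn as a stereocentre of one configuration.

Both barriers are electronic energies in the gas phase, counted from the minimum at the reactant end of the path, on geometries from B3LYP-D3(BJ)/def2-SVP. +1.5 kcal/mol: by so much this step's barrier moves from B3LYP-D3(BJ)/def2-SVP, 69.3 kcal/mol, to ωB97M-V/def2-TZVP, 70.8 kcal/mol. The class's own record, 302 steps computed alike: a median move of +0.7 kcal/mol, eight of ten from -1.5 kcal/mol to +4.4 kcal/mol: this step lies inside that span. A median move of +0.7 kcal/mol is less than the scatter around it: the allowance counts for more than the median; for a next step of this class computed alike, add the class's median to its barrier at B3LYP-D3(BJ)/def2-SVP and allow 3.7 kcal/mol either way for the barrier at ωB97M-V/def2-TZVP: it held in eight of ten or more of these steps. Left as it stands, this step's 69.3 kcal/mol at B3LYP-D3(BJ)/def2-SVP lies 1.5 kcal/mol from its barrier at ωB97M-V/def2-TZVP; with the median added the sum reads 70.0 kcal/mol and misses by 0.8 kcal/mol: within the allowance. This step belongs to the 302 steps counted.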